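How much does the barrier of this step depend on the kind of calculation, and what do I allow for on the next step of its kind?

Let us take it patiently, and begin with what sits on the reacting atoms in `c1cncc(C2CC[C:8](=[O+:6][O-:1])CC2)c1>>c1cncc(C2CC[C:8]3(CC2)[O:1][O:6]3)c1`. The step drawn here, read from left to right, is a closure of a carbonyl oxide to a dioxirane. C8 belongs to a six-membered carbocycle, and its two neighbours in that ring are methylene groups. C8 carries no hydrogen. The ring carbon opposite C8 bears a pyridine ring, attached through the carbon meta to the pyridine nitrogen. Outside the carbocycle, C8 is double-bonded to O6, which has a formal positive charge. O6 has a single bond to the terminal atom O1, which has a formal negative charge. In this step, C8-O1 forms and C8-O6 drops to a single bond. The product, `c1cncc(C2CC[C:8]3(CC2)[O:1][O:6]3)c1`, has a new three-membered ring made of C8, O1 and O6, and this ring shares C8 with the carbocycle. C8 now bears two oxygens, and neither oxygen has a formal charge.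

The geometries come from B3LYP-D3(BJ)/def2-SVP; the barriers, electronic energies in the gas phase, count from the reactant at its lowest located minimum. Between B3LYP/def2-SVP and B3LYP-D3(BJ)/def2-SVP this step's barrier moves by -0.8 kcal/mol: from 22.2 kcal/mol to 21.4 kcal/mol. In its class 32 steps are computed alike, median move 0.0 kcal/mol; eight of ten of those steps lie between -0.9 kcal/mol and +0.3 kcal/mol: this step lies inside that span. A small median move, 0.0 kcal/mol: the allowance is what to mind; for a next step computed alike, put the B3LYP-D3(BJ)/def2-SVP barrier at the B3LYP/def2-SVP barrier plus the class's median, allowance 0.9 kcal/mol: the sum lay that near in eight of ten or more of the steps counted. With no median added, this step's two barriers, 22.2 kcal/mol and 21.4 kcal/mol, are 0.8 kcal/mol apart; once the median is added the distance is 0.8 kcal/mol (the sum: 22.2 kcal/mol): within the allowance. This step is not among the 32 steps counted.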